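How high is the barrier of the one step drawn here: `[C@H:9]1([C@H:4](CN(Cc2c3NC=N[C@@H](c3[nH]c2)N)C1)[O:6][C:2](C)=[O:5])CCCc1ccccc1>>[O:6]=[C:2](C)[OH:5].c1(CN2C[C:9](CCCc3ccccc3)=[CH:4]C2)c[nH]c2c1NC=N[C@@H]2N`? Read left to right, the step is a loss of acetic acid from an acetate. The drawing has to be read before any energy can mean something. The saturated ring of the reactant has five atoms, one of them a nitrogen that carries a methylene link to the fused heterocycle. C4 and C9 are neighbours in that ring. C4 bears the acetate through O6. C9 bears H9 and a three-carbon chain capped by a phenyl ring. O5 is the carbonyl oxygen of the acetate, and C2 holds both O5 and O6.

Now the changes. O6-C4 breaks, C9-H9 breaks, and O5-H9 forms. In the acetate part, C2-O5 becomes single and C2-O6 rises to a double bond. In the ring, C4-C9 becomes a double bond.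

What has to be known next? At the saddle point, which atom has the closer hold on H9, C9 or O5, and how long is O6-C4? The reference is the reactant, where the calculation gives an O6-C4 length of 1.45 Å at the start of the path and C9-H9 measuring 1.09 Å at the reactant end. The optimised saddle-point structure has lengths of 1.44 Å for O5-H9 and 2.17 Å for O6-C4 and 1.25 Å for C9-H9 at the saddle point. The acetic acid shows an O5-H9 distance of 0.98 Å at the product end.

Lengths cover three bonds here. The bond orders are of Wiberg's kind, taken from GFN2-xTB. What is the state of each bond in that same structure? The three bonds around H9 and O6 appear as O5-H9 with a bond order of 0.27 in the transition state, O6-C4 with a bond order of 0.20 and C9-H9 with a bond order of 0.50. The acetate and the ring contribute C2-O5 with a bond order of 1.38, C2-O6 with a bond order of 1.53 and C4-C9 with a bond order of 1.37.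

What does this arrangement cost in energy? Counting starts at the reactant-side minimum, with gas-phase electronic energy. The source of both energies and geometries is a neural network potential, OrbMol v2. The potential approximates ωB97M-V with def2-TZVPD. Each electronic energy holds a correction from a small network trained on related steps at the potential's target DFT level. The climb comes out as a 42.5 kcal/mol barrier. The barrier belongs to a single initial conformer.

And where does the step finish? The calculation closes it with a reaction energy of 6.7 kcal/mol from one end of the path to the other, with the products still together as one complex. Electronic energies hold no zero-point energy, while a hydrogen moves in this step. Not drawn is a hydrogen bond at all three points, from a hydrogen on nitrogen to O5.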